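Start with the groups around the two reacting centres in the drawing: `N(c1c[n:4]cc(c1)F)c1c(-c2nc(nc(C)n2)N)cc(C(O)(C)C)cn1.[CH3:2][Cl:8]>>c1(nc(nc(-c2cc(C(C)(O)C)cnc2Nc2cc(F)c[n+:4]([CH3:2])c2)n1)C)N.[Cl-:8]`. N4 is a ring nitrogen with no substituent on it, and both ring carbons next to it carry hydrogen. The fluorine and the bridging amino nitrogen each stand on the ring carbon one atom beyond those. The other side of that bridge holds a second pyridine ring, carrying a triazine and a tertiary alcohol group. C2 is a plain methyl carbon with three hydrogens and Cl8 on it. N4-C2 forms and C2-Cl8 breaks, so the neutral substrate and chloromethane give a ring cation and chloride.

The step is a substitution of halide by the ring nitrogen of a pyridine-type heteroarene.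

From these structures one would expect the fluorine to pull electron density from the ring and make N4 a weaker nucleophile. The bridging amino group should give a small amount of help in return. The forecaster reasoned that the large conjugated framework should also spread the developing positive charge. It judged that these effects would roughly cancel, and it expected a barrier close to that of unsubstituted pyridine with chloromethane. Two neutral partners becoming an ion pair should give a late transition state. The forecaster argued that chloride would have to be largely expelled before the charge separation would pay off. It expected C2-Cl8 to be strongly stretched at the transition state, and it expected N4-C2 to be fairly short there.

The calculation has 1.88 Å for N4-C2 and 2.36 Å for C2-Cl8 at the saddle point. Two yardsticks sit on either side of that picture: C2-Cl8 measuring 1.79 Å at the path's start and N4-C2 measuring 1.48 Å at the end of the path. On the forming bond, the blind guess of 1.95 Å for N4-C2 in the transition structure is 0.07 Å longer than the calculated value. The guess of 2.35 Å for C2-Cl8 is 0.01 Å shorter than the calculated value.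

Charges and Wiberg bond orders were taken from GFN2-xTB. Read that way, the structure shows an N4-C2 bond order of 0.44 at the transition state and a C2-Cl8 bond order of 0.48. Which partner supplies the electrons? The substrate has given up charge at the saddle point, and the chloromethane has taken up charge at the saddle point.

That leaves the height of the step. OrbMol v2 (a neural network potential) provided both geometries and energies. The measure is gas-phase electronic energy, from the complex of both partners, where nothing else is named. The calculation gives the step a 35.2 kcal/mol barrier. The blind guess of 28.0 kcal/mol for the barrier lies 7.2 kcal/mol under the calculated value. The path was traced from one starting conformer. The potential was fitted to ωB97M-V with def2-TZVPD.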